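Student: I have one barrier for this rearrangement, found at the level of the geometry; what do the other levels give for the same step?

Tutor: Let us begin with the molecule as drawn, `[H]/N=[CH:7]/[O:1]/[CH:2]=[CH:9]/C`. The oxygen O1 sits between two carbon atoms. On one side is C7, which carries a hydrogen and is doubly bonded to a nitrogen that has a hydrogen of its own. On the other side is C2, which is doubly bonded to C9, and C9 carries a methyl group. Now look at the product, `[H]/N=[CH:7]/[CH:9](C)[CH:2]=[O:1]`. There C7 is attached to C9, and O1 remains on C2 alone, as the oxygen of an aldehyde group.

From these two drawings the changes can be read off. C7-O1 breaks. C7-C9 forms. C2-O1 rises to a double bond, and C2-C9 drops to a single bond. The imine carbon thus leaves the oxygen and arrives at the carbon two atoms away. At the saddle point the reacting atoms O1, C2, C9 and C7 form a ring of four atoms.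

The saddle point and the minima on both sides of it were optimised at B3LYP-D3(BJ)/def2-SVP in the gas phase. Every other level is a single point on those geometries. Two questions are open. How high is the barrier at each level? And how does the energy of the product end stand against the reactant end?

One convention comes before any energy: what follows is electronic energy at B3LYP-D3(BJ)/def2-SVP in the gas phase wherever nothing else is named, with each barrier counted from the minimum at the reactant end of the path.

The barriers come next, with the two levels in the small basis set ahead of the two in the other one: on the geometries optimised at B3LYP-D3(BJ)/def2-SVP, the saddle point's and those of the minima on both sides, the barrier in electronic energy above the minimum at the reactant end of the path in the gas phase comes to 60.0 kcal/mol at B3LYP-D3(BJ)/def2-SVP, 60.8 kcal/mol at B3LYP/def2-SVP, 64.5 kcal/mol at M06-2X/def2-TZVP and 61.5 kcal/mol at ωB97M-V/def2-TZVP.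

Now the reaction energies, in the same order of levels. At the geometry's own level the step has a reaction energy of -8.3 kcal/mol in electronic energy between the minima at the two ends of the path at B3LYP-D3(BJ)/def2-SVP in the gas phase. Leaving out the dispersion term yields a reaction energy of -7.2 kcal/mol in electronic energy between the minima at the two ends of the path at B3LYP/def2-SVP//B3LYP-D3(BJ)/def2-SVP in the gas phase. The third level returns a reaction energy of -7.1 kcal/mol in electronic energy between the minima at the two ends of the path at M06-2X/def2-TZVP//B3LYP-D3(BJ)/def2-SVP in the gas phase. The fourth level has a reaction energy of -9.6 kcal/mol in electronic energy between the minima at the two ends of the path at ωB97M-V/def2-TZVP//B3LYP-D3(BJ)/def2-SVP in the gas phase.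

What remains is each shift of the barrier against the geometry's own level. As for the dispersion correction, at B3LYP-D3(BJ)/def2-SVP, in electronic energy, the D3(BJ) dispersion term moves the barrier, counted from the minimum at the reactant end of the path, by 0.8 kcal/mol, which counts as about the same. Next in the order of levels, set against B3LYP-D3(BJ)/def2-SVP, M06-2X/def2-TZVP//B3LYP-D3(BJ)/def2-SVP raises the barrier, counted from the minimum at the reactant end of the path, by 4.6 kcal/mol, both in electronic energy in the gas phase. Finally, set against B3LYP-D3(BJ)/def2-SVP, ωB97M-V/def2-TZVP//B3LYP-D3(BJ)/def2-SVP raises the barrier, counted from the minimum at the reactant end of the path, by 1.6 kcal/mol, both in electronic energy in the gas phase.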